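Two groups sit on the ring in this drawing, one on a nitrogen and one on the carbon: `CCCc1cccc(-[n:4]2[n:2][n:6][c:8](C)[n:1]2)c1>>CCCc1cccc([N-:4][N+:1]#[C:8]C)c1.[N:2]#[N:6]`. As drawn, from left to right, this step is a loss of dinitrogen from a 2,5-disubstituted tetrazole to a nitrile imine.

The five-membered ring holds four nitrogens and one carbon, and it runs N4, N2, N6, C8, N1 and back to N4. N4 carries the aryl group, a benzene ring with a propyl chain meta to the point of attachment. C8 carries a methyl group. N1, N2 and N6 carry no substituent at all: each is bonded to its two ring neighbours and nothing else. The two substituted ring atoms, N4 and C8, are therefore separated on one side by N1 alone and on the other by the pair N2 and N6. That pair is what leaves.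

Two ring bonds have to break to release it: N4-N2 and C8-N6. Each of them joins a substituted ring atom to a member of the unsubstituted pair. N1 stays bonded to both N4 and C8, so the aryl nitrogen, N1 and the methyl carbon remain one open chain.

In the organic product, C8-N1 is drawn as a triple bond, N1 bears a formal plus charge, and N4 bears a formal minus charge beside its aryl group. N2 and N6 depart as dinitrogen, with N2-N6 drawn as a triple bond. The propyl chain and the benzene ring stand outside the bonds that change.

Counted from the minimum at the reactant end of the path: electronic energies, gas phase, geometries from B3LYP-D3(BJ)/def2-SVP throughout. 45.9 kcal/mol at M06-2X/def2-TZVP, 47.2 kcal/mol at ωB97M-V/def2-TZVP: this step's barrier moves by +1.3 kcal/mol between the two. That move has a median of +1.3 kcal/mol in its class (55 steps computed alike) and runs from +1.0 kcal/mol to +1.5 kcal/mol in eight of ten: this step lies inside that span. Add the class's median to a barrier at M06-2X/def2-TZVP: in eight of ten or more of these steps the sum lay within 0.3 kcal/mol of the barrier at ωB97M-V/def2-TZVP; on a next step of the class allow for as much. For this step the sum is 47.2 kcal/mol and the barrier at ωB97M-V/def2-TZVP 47.2 kcal/mol: 0.0 kcal/mol apart, within the allowance; with nothing added the two barriers lie 1.3 kcal/mol apart; this step is itself among the 55 steps counted.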